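`C=[C:3](C)[NH2:1].C[C:2](N)=[CH2:8]`

Bonds to keep track of: C2-C3, C8-N1, C3-N1 and C2-C8, all in `C=[C:3](C)[NH2:1].C[C:2](N)=[CH2:8]>>C=[C:3](C)[C:2](C)(N)[CH2:8][NH2:1]`. A carbon-carbon bond forms, a carbon-nitrogen bond forms, a carbon-nitrogen bond breaks and a carbon-carbon double bond becomes a single bond: this step and the other members of its class, steps that start from two molecules, taken from a public data set and computed anew, share this pattern of bonds. The class takes in which changing bonds share an atom and leaves out all else in a structure; in size the members go up to 10 non-hydrogen atoms.

Note to self on the partners: both are one compound, `C=C(C)N`, a three-carbon alkene with an amino group on its central carbon. The two molecules play different parts, and the labels keep them apart. In the molecule that gives up its nitrogen, C3 is the central carbon: it carries the amino nitrogen N1, a methyl group and a double bond to a methylene end. In the other molecule, C2 is the central carbon, with a methyl group, an amino group of its own and a double bond to the methylene carbon C8. C3-N1 breaks. C8-N1 forms, and C2-C3 forms between the two central carbons. C2-C8 drops to a single bond. At the saddle point the reacting atoms C2, C3, C8 and N1 form a ring of four atoms. What is new in `C=[C:3](C)[C:2](C)(N)[CH2:8][NH2:1]`: C3 now bears C2 in the place of N1, C2 bears C3 and C8 beside its methyl and amino groups, and the methylene carbon C8 bears N1 as an amino group.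

Gas phase, electronic energies, barriers from the separated molecules; the geometries come from B3LYP-D3(BJ)/def2-SVP. At M06-2X/def2-TZVP this step's barrier is 67.4 kcal/mol, at ωB97M-V/def2-TZVP 67.9 kcal/mol: a move by +0.5 kcal/mol. For that change the class's median is -0.9 kcal/mol over 217 steps computed alike; eight of ten lie between -2.0 kcal/mol and +0.2 kcal/mol; this step lies over the upper end of that span. The class's median move, -0.9 kcal/mol, is smaller than the allowance, so it is the allowance that counts; the barrier at ωB97M-V/def2-TZVP of a next step computed alike is estimated by its barrier at M06-2X/def2-TZVP with the class's median added, give or take 1.1 kcal/mol: it held in eight of ten or more of these steps. Taken as it is, this step's barrier at M06-2X/def2-TZVP misses the one at ωB97M-V/def2-TZVP by 0.5 kcal/mol; with the median added it reads 66.5 kcal/mol and misses by 1.4 kcal/mol: outside the allowance; here the barrier at M06-2X/def2-TZVP taken as it is lies nearer than the sum. This step is one of the 217 steps counted.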